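What is attached to the reacting atoms of this step, and which bonds differ between its two sides?

Begin with the groups in the drawing, `C[C:6](C)([C:9]#[CH:5])[O:7][S@@:8](=O)c1cc(F)cc(F)c1>>C[C:6](C)=[C:9]=[CH:5][S:8](=O)(c1cc(F)cc(F)c1)=[O:7]`: on the left, C6 carries two methyl groups, and its other two partners are the alkyne carbon C9 and the oxygen O7. As drawn, from left to right, this step is a [2,3] rearrangement of a propargyl sulfinate to an allenyl sulfone.

The left-hand molecule is an ester of a sulfinic acid: O7 links C6 to the sulfur S8, and S8 also bears a doubly bonded oxygen and a phenyl ring with two fluorine atoms, both meta to the sulfur. S8 is drawn with a defined configuration. At the other end of the alkyne, C5 is a terminal carbon with one hydrogen, triply bonded to C9. The right-hand molecule is an allene carrying a sulfone: the three carbons C6, C9 and C5 form the allene, and S8 has four partners, namely C5, O7, the second oxygen and the ring carbon.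

The chain C5, C9, C6, O7, S8 counts five atoms on the left, and the new bond joins its two ends: C5-S8 forms. C6-O7 breaks, and on the right O7 has S8 as its sole partner. C9-C6 rises to a double bond, and O7-S8 rises to a double bond as well. C5-C9, a triple bond on the left, is a double bond on the right.

The energies are electronic, in the gas phase; reaction energies are differences between the reactant and the product, each at its lowest located minimum; the geometries come from B3LYP-D3(BJ)/def2-SVP and stay the same at both levels. At B3LYP-D3(BJ)/def2-SVP this step's reaction energy is -1.7 kcal/mol; at B3LYP-D3(BJ)/def2-TZVP it is -16.8 kcal/mol; that is a shift of -15.1 kcal/mol. For this class (85 counted steps), the same change of level shifts the reaction energy by -14.3 kcal/mol in the median, by -15.3 kcal/mol to -13.0 kcal/mol in eight of ten; not among those counted, this step lies inside that span. On a further step of the class, take 14.3 kcal/mol off the value at B3LYP-D3(BJ)/def2-SVP, and the result estimates that step's reaction energy at B3LYP-D3(BJ)/def2-TZVP, give or take 1.3 kcal/mol (how far that span reaches from its median); it is the shift's spread that the margin measures: how near either level comes to the true value is another matter. Applied to this step, the rule turns -1.7 kcal/mol into -16.0 kcal/mol (less 14.3 kcal/mol); at B3LYP-D3(BJ)/def2-TZVP the calculation gives -16.8 kcal/mol; the two values lie 0.8 kcal/mol apart, inside the margin; if the 14.3 kcal/mol is left out, the gap comes to 15.1 kcal/mol.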